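The bonds to be made and broken can be read from the drawn reaction, `O=[C:8]=[CH:1]/[CH:9]=[CH:5]\[CH:4]=[CH:3]\Oc1ccccc1>>O=[C:8]1[CH:1]=[CH:9][CH:5]=[CH:4][C@H:3]1Oc1ccccc1`. C8-C3 forms, and no bond breaks outright. The step drawn here, read from left to right, is a six-electron ring closure of a dienylketene to a cyclohexa-2,4-dienone.

The remaining changes lie in the chain between the two ends of the new bond. C1-C9 rises to a double bond, and C5-C4 rises to a double bond. C8-C1 drops to a single bond, as do C9-C5 and C4-C3. The open chain of the reactant becomes a six-membered carbon ring. As for the groups on the reacting atoms, C8 keeps its doubly bonded oxygen, and C3 carries a hydrogen and the phenoxy group on both sides of the arrow.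

The drawing leaves several questions open. How far has C8-C3 closed at the saddle point? Do the five other bonds shift along with it, or does one change run ahead of the rest? Does charge move at the two carbons that are joined? How high is the climb, and where does the step end?

By bond order is meant the Wiberg bond order in the IAO basis, by charge the IAO charge, at B3LYP-D3(BJ)/def2-SVP. The optimised structure places C8-C3 at 2.15 Å at the transition state, against C8-C3 at 1.54 Å at the product end of the path. The new bond shows a C8-C3 bond order of 0.30 at the transition state. C8-C3 has made 31% of its change in bond order. The saddle point is early.

Now for the bonds along the chain. Among those drawn single in the reactant, the saddle point has a C1-C9 bond order of 1.31 at the transition state and a C5-C4 bond order of 1.31. Among those drawn double, it has a C8-C1 bond order of 1.43, a C9-C5 bond order of 1.52 and a C4-C3 bond order of 1.47. Along the path the bonds change in one stage.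

The charges are best read atom by atom, each beside its own starting value. The calculation starts from C8 with a charge of 0.43 e at the reactant end of the path and passes through C8 with a charge of 0.37 e at the transition state. At the other end of the new bond, it starts from C3 with a charge of 0.05 e at the reactant end of the path and passes through C3 with a charge of 0.02 e at the transition state.

The energies of the step remain. What follows is enthalpy at B3LYP-D3(BJ)/def2-TZVP on geometries from B3LYP-D3(BJ)/def2-SVP in the gas phase wherever nothing else is named, with each barrier counted from the reactant at its lowest located minimum. The climb to the saddle point comes out as a barrier in enthalpy above the reactant at its lowest located minimum at B3LYP-D3(BJ)/def2-TZVP//B3LYP-D3(BJ)/def2-SVP in the gas phase that comes to 12.7 kcal/mol. The step ends with a reaction energy in enthalpy between the separate, relaxed molecules of the two sides at B3LYP-D3(BJ)/def2-TZVP//B3LYP-D3(BJ)/def2-SVP in the gas phase that comes to -12.9 kcal/mol.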